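A: Faced with `C1COC([C@@H:5]([CH:2]=[CH2:1])[S:6][C:3]#[N:8])O1>>C1COC(/[CH:5]=[CH:2]/[CH2:1][N:8]=[C:3]=[S:6])O1`, the forecaster thought of a six-membered cyclic transition state.

B: Name the step before we go on.

A: As drawn, from left to right, this step is a [3,3]-sigmatropic rearrangement of an allylic cyanate or thiocyanate to an isocyanate or isothiocyanate.

B: What can anyone read off the drawing?

A: On the left, S6 sits on C5 and carries the cyano group, with a triple bond between C3 and N8. C2 and C1 share the terminal double bond. C5 also carries a five-membered ring with two oxygens. On the right, N8 sits on C1, and C3 has double bonds to both N8 and S6. S6-C5 breaks and N8-C1 forms. C3-S6 rises to a double bond, and so does C5-C2. C2-C1 drops to a single bond, and N8-C3 goes from triple to double.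

B: How did the forecaster approach the barrier?

A: It reasoned that no charge would need to develop fully. It thought the barrier should stay beneath those of bond-breaking dissociations.

B: And the substrate itself?

A: C5 is a secondary carbon bearing that ring, and C1 is an unsubstituted terminal carbon. The forecaster reasoned that the sulfur bond at C5 would be weaker than at a primary allylic carbon. It thought the new C2-C5 double bond would make the product side favourable. It judged that C1 would accept the nitrogen easily.

B: What should that do to the two distances?

A: The forecaster expected the breaking sulfur-carbon distance to be longer than the forming nitrogen-carbon distance. It expected the sulfur bond to be stretched past its normal length.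

B: And the position of the transition state along the path?

A: It reasoned that a reaction exothermic toward the isothiocyanate would place the transition state before the midpoint, but that the ring would force both partial bonds to be appreciably developed. The forecaster expected a roughly central transition state.

B: Now the calculation. Start with S6-C5.

A: The calculation starts from S6-C5 measuring 1.89 Å at the reactant end of the path and arrives at S6-C5 measuring 2.59 Å at the transition state. The forecast of 2.45 Å for S6-C5 proved 0.14 Å too short, which counts as a hit.

B: And the bond that forms?

A: The optimised structure has N8-C1 measuring 2.13 Å. The forecast of 2.25 Å for N8-C1 proved 0.12 Å too long, which counts as a hit. For reference, the path ends with N8-C1 measuring 1.44 Å at the product end of the path.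

B: Distances are one measure. What do the bond orders say?

A: The bond orders are of Wiberg's kind, in the IAO basis and the charges are IAO charges, at B3LYP-D3(BJ)/def2-SVP. The two drawn changes stand at an N8-C1 bond order of 0.32 at the transition state and an S6-C5 bond order of 0.31.

B: What of the bonds that change only in order?

A: On the cyano side the structure shows a C3-S6 bond order of 1.51 beside an N8-C3 bond order of 2.40. On the allyl side it shows a C5-C2 bond order of 1.50 beside a C2-C1 bond order of 1.44.

B: How far along is each of the two main bonds?

A: N8-C1 has covered 32% of the way to its product bond order, and S6-C5 has covered 66% of the way to its product bond order. The two forming and breaking bonds have made 49% of their change in bond order on average. The blind forecast that the transition state would be central holds: the transition state is central.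

B: Bond by bond, how does that look?

A: S6-C5 is further along than N8-C1 at the transition state. Along the path S6-C5 changes before N8-C1. The path has a single stage.

B: Then to the energies. What convention do they follow?

A: Unless something else is named, barriers are counted from the minimum at the reactant end of the path and given in electronic energy with zero-point energy, in the gas phase, at M06-2X/def2-TZVP//B3LYP-D3(BJ)/def2-SVP. For the step as a whole, the calculation arrives at a reaction energy that comes to -4.5 kcal/mol in electronic energy with zero-point energy between the minima at the two ends of the path at M06-2X/def2-TZVP//B3LYP-D3(BJ)/def2-SVP in the gas phase.

B: Does a continuum medium move the barrier?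

A: The barrier, counted from the reactant at its lowest located minimum, moves by 0.9 kcal/mol on the way from the gas phase into a conductor-like polarizable continuum model of acetonitrile, at B3LYP-D3(BJ)/def2-SVP, in electronic energy: the two values count as about the same.

B: And a second medium?

A: The barrier, counted from the reactant at its lowest located minimum, moves by 0.5 kcal/mol on the way from the gas phase into a conductor-like polarizable continuum model of toluene, at B3LYP-D3(BJ)/def2-SVP, in electronic energy: the two values count as about the same.

B: Then what does the barrier read across the methods, on fixed structures?

A: Level after level on the same structures (the saddle point and the minima on both sides, from B3LYP-D3(BJ)/def2-SVP), the barrier in electronic energy with zero-point energy above the minimum at the reactant end of the path in the gas phase reads 16.3 kcal/mol at B3LYP-D3(BJ)/def2-SVP, 17.5 kcal/mol at B3LYP/6-31G(d), 23.3 kcal/mol at M06-2X/6-31G(d), 25.3 kcal/mol at ωB97M-V/def2-TZVP and 24.2 kcal/mol at M06-2X/def2-TZVP. The blind forecast of 26.0 kcal/mol for the barrier in electronic energy with zero-point energy above the minimum at the reactant end of the path at M06-2X/def2-TZVP//B3LYP-D3(BJ)/def2-SVP in the gas phase proved 1.8 kcal/mol too high, which counts as a hit.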